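The groups at the reacting atoms can be read off the drawing of the step, `CC(=O)c1ccc[c:1]([N+:8]#[C-:7])c1>>CC(=O)c1ccc[c:1]([C:7]#[N:8])c1`. As drawn, from left to right, this step is a rearrangement of an isocyanide to a nitrile. The reactant is a benzene ring with two substituents. C1, a ring carbon, carries N8, and N8 carries C7, the terminal carbon of the isocyanide group. The drawing puts a formal positive charge on N8 and a formal negative charge on C7, with a triple bond between these two atoms. N8 thus has two neighbours, C1 and C7, while C7 has N8 as its one neighbour. The second substituent is an acetyl group, a carbonyl carrying a methyl group, attached to the ring through its carbonyl carbon. It stands meta to C1: one ring carbon bearing hydrogen lies between the two substituted positions on the short way round the ring. The two ring neighbours of C1 each bear hydrogen, so the isocyanide group has no substituent directly beside it. The acetyl group takes no part in the bonds that change, and neither does any hydrogen. Two bonds change, both at C1. C1-N8 breaks, and C1-C7 forms. The carbon-nitrogen triple bond is drawn on both sides of the arrow, so the two atoms remain joined to each other. In the product, `CC(=O)c1ccc[c:1]([C:7]#[N:8])c1`, C1 bears C7, the carbon of a cyano group, and N8 is the terminal atom of that group, bonded to C7 alone; both atoms are formally neutral. Barriers from the reactant at its lowest located minimum, in electronic energy, in the gas phase, on geometries optimised at B3LYP-D3(BJ)/def2-SVP. From B3LYP/def2-SVP to B3LYP-D3(BJ)/def2-SVP this step's barrier goes from 41.9 kcal/mol to 42.1 kcal/mol: by +0.2 kcal/mol. Its class, 192 steps computed alike, has a median of +0.2 kcal/mol for that change, with eight of ten from -0.1 kcal/mol to +0.4 kcal/mol: this step lies inside that span. Between B3LYP/def2-SVP and B3LYP-D3(BJ)/def2-SVP the class's median move is small, +0.2 kcal/mol: on a next step of this class computed alike it is the allowance that counts: 0.3 kcal/mol around the barrier at B3LYP/def2-SVP with the median added, as in eight of ten or more of these steps. Tried on this step: 42.1 kcal/mol expected, 42.1 kcal/mol found at B3LYP-D3(BJ)/def2-SVP: off by 0.0 kcal/mol, inside the allowance.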